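`CC(=O)OC[C:6](COC(C)=O)=[O+:3][O-:4].C[OH:5]>>CC(=O)OC[C:6](COC(C)=O)([O:3][OH:4])[O:5]C`

`CC(=O)OC[C:6](COC(C)=O)=[O+:3][O-:4].[OH2:5]>>CC(=O)OC[C:6](COC(C)=O)([O:3][OH:4])[OH:5]`

The two reactions shown share their class: either one, taken from left to right as drawn, is an addition of the O-H bond of a single water or alcohol molecule across a carbonyl oxide, computed in the gas phase.

The single change between the two reactions is one group: a methyl group in the methyl member and a hydrogen atom in the hydrogen member. On the left-hand side of both reactions stands the same carbonyl oxide. Its carbon C6 carries two acetoxymethyl arms and is double-bonded to O3; O3 bears a formal positive charge and is joined to O4, which bears a formal negative charge. The partner on that side is one molecule of methanol in the methyl member and one molecule of water in the hydrogen member. The right-hand side of each reaction holds a single neutral molecule, a hydroperoxide, with the chain C6, O3, O4, H5 and with O5 attached to C6. Two bonds stand on the right-hand side that the left-hand side lacks: C6-O5 and O4-H5. O5-H5 is gone. C6-O3 drops to a single bond, and the formal charges on O3 and O4 are gone. The changed group sits on O5 on both sides, and O5 is itself an atom whose bonds change. On the left-hand side the group shares O5 with H5. On the right-hand side it shares O5 with C6, one atom removed from that carbon. In the hydrogen member this group is the hydrogen atom on O5 other than H5.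

Lower means further towards the negative; at 1.0 kcal/mol or less apart, two reaction energies are too close to call; reactants and products keep their gas-phase structures, and the solvent model is applied to these in a single-point calculation; the level B3LYP-D3(BJ)/def2-SVP and electronic energy are common to the four reaction energies; either member's reaction energy is a difference between the separate, relaxed molecules of the two sides: right-hand side less left-hand side.

For the reaction energy in the gas phase the calculation returns -47.6 kcal/mol for the methyl member and -52.8 kcal/mol for the hydrogen member, so that the hydrogen member lies 5.2 kcal/mol lower.

The reaction energies in a conductor-like polarizable continuum model of toluene are -45.3 kcal/mol (the methyl member) and -48.9 kcal/mol (the hydrogen member); the difference comes to 3.6 kcal/mol, and the lower value belongs to the hydrogen member.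

Run the hydrogen member's reaction forwards and the methyl member's backwards, on paper: the energy of that exchange is the hydrogen member's reaction energy less the methyl member's.

The shifts from the gas phase to the conductor-like model of toluene are +2.3 kcal/mol (the methyl member) and +3.9 kcal/mol (the hydrogen member); that takes the difference from -5.2 kcal/mol to -3.6 kcal/mol: a change of 1.6 kcal/mol.

For 132 pairs from 95 reactions of the class, signs aside, the median is 3.6 kcal/mol for a reaction energy's shift and 0.3 kcal/mol for a difference's change, and 0.7 kcal/mol bounds the change in eight pairs out of ten; 87 pairs can be ranked in the gas phase, and in the conductor-like model of toluene the ranking is unchanged in 81, reversed in none and lost, as too close, in 6; that count includes this pair.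

On a further pair from this class, no correction is applied: the difference in the gas phase is taken over in the conductor-like model of toluene, and eight times out of ten that misses by 0.7 kcal/mol or less; the ranking is kept in 81 of 87 ranked pairs; for a single reaction energy the median shift is 3.6 kcal/mol, two times the difference's 0.3 kcal/mol or more; the 0.7 kcal/mol reflects how the differences scatter, not how accurate the continuum model is.

In this pair the difference changes by 1.6 kcal/mol, outside the rule's 0.7 kcal/mol; and the hydrogen member keeps the lower reaction energy from the gas phase to the conductor-like model of toluene.

How often such an estimate holds was counted on some computed cases of the class; for further cases it may hold less often.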